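The methyl member: `CS[C:6]1=[CH:9][C@H:1]2[CH:11]=[CH:4][C@:3]1(C)[O:2][C:5]2=O>>CS[c:6]1[c:3](C)[cH:4][cH:11][cH:1][cH:9]1.O=[C:5]=[O:2]`

The phenyl member: `CS[C:6]1=[CH:9][C@H:1]2[C:5](=O)[O:2][C@:3]1(c1ccccc1)[CH:4]=[CH:11]2>>O=[C:5]=[O:2].CS[c:6]1[c:3](-c2ccccc2)[cH:4][cH:11][cH:1][cH:9]1`

The two reactions shown share their class: either one, taken from left to right as drawn, is a retro-Diels-Alder loss of carbon dioxide from the bicyclic adduct of a 2-pyrone and an alkyne.

Same in both: the left-hand side is one bicyclic molecule, a six-membered carbon ring spanned by a bridge. Atom by atom, the ring reads C1, C9, C6, C3, C4, C11, with a methylthio group on C6 and double bonds at C9-C6 and C11-C4. The bridge links C1 to C3 through the carbonyl carbon C5 and O2. The right-hand side is two molecules: carbon dioxide, made of C5, O2 and the carbonyl oxygen, and a benzene ring built from those six ring carbons.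

Two bonds are gone in both reactions: C1-C5 and C3-O2. No new bond joins atoms that were apart on the left. What the right-hand side has in their place: O2-C5 rises to a double bond, and C1-C11, C1-C9, C4-C3 and C3-C6, drawn single on the left, are benzene ring bonds on the right, as are C11-C4 and C9-C6, drawn double on the left.

The changed group is the one on C3: a methyl group in the methyl member, a phenyl ring in the phenyl member, attached through one of its carbons. On the left it sits directly on an atom whose bond breaks: C3 is one end of C3-O2. On the right it sits on C3 as a benzene ring carbon, with the methylthio group on the neighbouring ring carbon C6.

Which member has the lower, that is the more negative, reaction energy is said only for differences above 1.0 kcal/mol; what is compared throughout is the electronic reaction energy in the gas phase; either member's reaction energy is a difference between the separate, relaxed molecules of the two sides: right-hand side less left-hand side; structures are not part of the comparison: reactants and products are those optimised at B3LYP-D3(BJ)/def2-SVP for both levels.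

Taken at B3LYP-D3(BJ)/def2-SVP, the reaction energy is -44.6 kcal/mol in the methyl member's case and -45.6 kcal/mol in the phenyl member's: a difference of 1.0 kcal/mol, too close to call.

For the reaction energy at ωB97M-V/def2-TZVP the calculation returns -39.9 kcal/mol for the methyl member and -41.1 kcal/mol for the phenyl member, so that the phenyl member lies 1.2 kcal/mol lower.

Subtracting the methyl member's reaction energy from the phenyl member's gives the energy of a formal exchange: the phenyl member's reaction forwards, the methyl member's backwards.

As the level changes, the methyl member's reaction energy shifts by +4.7 kcal/mol, the phenyl member's by +4.5 kcal/mol; that takes the difference from -1.0 kcal/mol to -1.2 kcal/mol: a change of 0.2 kcal/mol.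

For this class the count runs over 326 pairs, which draw on 245 reactions: a reaction energy shifts by 3.7 kcal/mol in the median, a difference by 0.3 kcal/mol (sizes only); eight in ten differences change by 0.6 kcal/mol at most; a lower member is named at B3LYP-D3(BJ)/def2-SVP in 247 pairs; at ωB97M-V/def2-TZVP that member stays lower in 227, gives way in none, and the call is too close in 20; this pair was itself counted.

If the pair is a new one of this class, the difference at ωB97M-V/def2-TZVP can be put equal to the one at B3LYP-D3(BJ)/def2-SVP, a rule that is off by 0.6 kcal/mol or less eight times out of ten; the ranking is kept in 227 of 247 ranked pairs; single reaction energies are shifted at least twice as much, 3.7 kcal/mol against 0.3 kcal/mol in the median; whether either level is right in itself, these counts do not say.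

The rule, applied to this pair, misses by 0.2 kcal/mol, within the 0.6 kcal/mol allowed; the call is too close at B3LYP-D3(BJ)/def2-SVP; at ωB97M-V/def2-TZVP the lower reaction energy belongs to the phenyl member.

How often such an estimate holds was counted on some computed cases of the class; for further cases it may hold less often.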